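`C=C[C:9]#[N+:2][O-:7].N#CC[N:3]=[CH2:4]`

The ring of five atoms C9, N2, O7, C4 and N3 is where the bonds of this step change, and it stands on the right of the reaction as drawn: `C=C[C:9]#[N+:2][O-:7].N#CC[N:3]=[CH2:4]>>C=C[C:9]1=[N:2][O:7][CH2:4][N:3]1CC#N`. As drawn, from left to right, this step is a 1,3-dipolar cycloaddition of a nitrile oxide to an imine. The left side holds two separate molecules. The nitrile oxide `C=C[C:9]#[N+:2][O-:7]` contains a chain of three atoms, C9, N2 and O7, with a triple bond C9-N2, a formal positive charge on N2 and a formal negative charge on O7. A vinyl group sits on C9. The imine `[CH2:4]=[N:3]CC#N` has its double bond between N3 and C4. C4 is a methylene end that carries only hydrogen, and N3 bears a cyanomethyl group. The right side holds one molecule, `C=C[C:9]1=[N:2][O:7][CH2:4][N:3]1CC#N`, a neutral ring compound in which both formal charges are gone. Two bonds are new there, C9-N3 and O7-C4, and each joins an atom of the nitrile oxide to an atom of the imine. C9 and O7 are the two ends of the three-atom chain, while N3 and C4 are the two atoms of one double bond. C9-N2 drops to a double bond. N3-C4 drops to a single bond. Everything here is at B3LYP-D3(BJ)/def2-SVP in the gas phase, the geometries and harmonic frequencies too; a reaction energy here is the product side's energy less the reactant side's, taken between the separate, relaxed molecules of the two sides; in this class two molecules become one; free energies are for ideal gases at 298.15 K, each species at 1 atm. The electronic reaction energy of this step, -37.2 kcal/mol, becomes -19.6 kcal/mol in free energy: the correction amounts to +17.6 kcal/mol. Two molecules end as one, so free motion has turned into vibration: the entropy term alone comes to +14.4 kcal/mol; the rest of the correction, +3.2 kcal/mol, is zero-point energy and thermal enthalpy. Over 22,021 computed steps of every class in which two molecules become one (up to 28 non-hydrogen atoms), the corrections centre on a median of +18.1 kcal/mol, with four in five between +16.1 kcal/mol and +19.7 kcal/mol; where no class is known, add 18.1 kcal/mol to the electronic reaction energy and keep a margin of 2.0 kcal/mol. That count is mostly of cycloadditions, though, and a whole class of any kind can lie outside its margin, often at about 15 kcal/mol. +17.5 kcal/mol is the median correction of 74 counted steps of this one class; four in five of them lie from +16.3 kcal/mol to +18.8 kcal/mol; the step told here stands inside that range. Knowing the class sharpens the estimate: add 17.5 kcal/mol to the electronic reaction energy of a further step to reach the one in free energy, margin 1.3 kcal/mol (how far that range reaches from its median); both margins are on the correction between the two kinds of energy, neither on the level's own error. Here the rule by the count of molecules yields -19.1 kcal/mol and the calculation -19.6 kcal/mol: a gap of 0.5 kcal/mol, inside that rule's margin of 2.0 kcal/mol. With the class known, -37.2 kcal/mol plus 17.5 kcal/mol comes to -19.7 kcal/mol, which leaves 0.1 kcal/mol to the computed -19.6 kcal/mol, inside the class's margin of 1.3 kcal/mol; the nearer estimate is the class's.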